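`O=[C:2]1[CH2:9]C(O)[CH2:5]1`

The bonds to be made and broken, C5-H9 against C9-H9 and C2-C5, stand in the reaction as drawn, `O=[C:2]1[CH2:9]C(O)[CH2:5]1>>O=[C:2]=[CH:9][C@H](O)[CH3:5]`. The bonds that change in this step: a carbon-hydrogen bond forms, a carbon-carbon bond breaks, a carbon-hydrogen bond breaks and a carbon-carbon single bond becomes a double bond; the members of its class, steps that start from one molecule, drawn from two public data sets and recomputed here, share this pattern. In the steps of one class the same bonds change and the same ones share an atom; the members have at most 10 non-hydrogen atoms.

The reactant is a cyclobutanone, a ring of four carbon atoms: the carbonyl carbon C2, its two ring neighbours C9 and C5, and, opposite C2, a carbon bearing a hydroxy group and one hydrogen. That carbon is bonded to both C9 and C5. C9 and C5 are methylene carbons, each with two hydrogens, and H9 is one of the two on C9. C2 bears the carbonyl oxygen and no hydrogen. In the step C2-C5 breaks, which opens the ring, and C9-H9 breaks. H9 ends on C5, where the new C5-H9 bond forms. C9-C2 rises to a double bond. At the saddle point the reacting atoms C2, C9, H9 and C5 form a ring of four atoms. The product is an open chain, a ketene: C2 now bears the oxygen and C9 by double bonds, C9 has one hydrogen, and C5 is a methyl group on the carbon with the hydroxy group.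

B3LYP-D3(BJ)/def2-SVP, gas phase, for energies, geometries and harmonic frequencies alike; in this class one molecule passes through the saddle point, and both barriers count from the minimum at the reactant end of the path. A barrier with zero-point energy is the electronic barrier plus the change in the energy that vibrations retain at absolute zero. In electronic energy the barrier is 79.3 kcal/mol, with zero-point energy 75.5 kcal/mol: this step's correction comes to -3.8 kcal/mol. 270 steps counted for the class: a median correction of -3.7 kcal/mol, four in five between -5.7 kcal/mol and -2.9 kcal/mol; this step's correction lies inside that range. With only the electronic barrier of a further step in hand: take off 3.7 kcal/mol, keep 2.0 kcal/mol as margin; at least four of five counted steps lay inside. For this step the median correction gives 75.6 kcal/mol, the computed barrier 75.5 kcal/mol: a gap of 0.1 kcal/mol, inside the margin.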